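How high is the barrier for `C/[C:3](=[C:5](\N)[CH3:1])[NH2:8]>>[H]/[N:8]=[C:3](/C)[C:5](N)=[CH2:1].[H][H]`, and how much does that number depend on the level of theory?

Let us begin with the bonds. C1-H1 breaks, N8-H8 breaks, and H8-H1 forms, which gives the hydrogen molecule on the right of the arrow. Three more bonds change their order: C3-N8 rises to a double bond, C1-C5 rises to a double bond, and C3-C5 drops to a single bond. Now read the left side. The double bond joins C3 to C5; C3 carries a methyl group and the amino nitrogen N8, while C5 carries a second amino group and the methyl carbon C1. On the right, N8 is doubly bonded to C3, and C1 has become a methylene end on C5. At the saddle point the reacting atoms form a ring of six atoms: H1, C1, C5, C3, N8 and H8.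

That saddle point and the minima on both sides were optimised at B3LYP-D3(BJ)/def2-SVP in the gas phase. Every other level you meet here is a single point on those same structures. Three things are open. How high does the saddle point stand above the reactant end at each level? What energy separates the two ends of the path? And how far does each barrier lie from the one at the geometry's own level?

Let us fix the convention. Unless something else is named, an energy here is an electronic energy at B3LYP-D3(BJ)/def2-SVP in the gas phase, and a barrier is counted from the minimum at the reactant end of the path. For this step the calculation gives a barrier in electronic energy above the minimum at the reactant end of the path at B3LYP-D3(BJ)/def2-SVP in the gas phase that comes to 63.2 kcal/mol. Taking the dispersion term out of that level leaves a barrier in electronic energy above the minimum at the reactant end of the path at B3LYP/def2-SVP//B3LYP-D3(BJ)/def2-SVP in the gas phase that comes to 65.4 kcal/mol. Now both parts of the level's name change. One single point yields a barrier in electronic energy above the minimum at the reactant end of the path at M06-2X/def2-TZVP//B3LYP-D3(BJ)/def2-SVP in the gas phase that comes to 71.1 kcal/mol. The other yields a barrier in electronic energy above the minimum at the reactant end of the path at ωB97M-V/def2-TZVP//B3LYP-D3(BJ)/def2-SVP in the gas phase that comes to 70.2 kcal/mol.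

Now the two ends of the path, in the same order. The step carries a reaction energy of 27.2 kcal/mol in electronic energy between the minima at the two ends of the path at B3LYP-D3(BJ)/def2-SVP in the gas phase. With the dispersion term left out, the calculation has a reaction energy of 26.7 kcal/mol in electronic energy between the minima at the two ends of the path at B3LYP/def2-SVP//B3LYP-D3(BJ)/def2-SVP in the gas phase. The next single point yields a reaction energy of 28.6 kcal/mol in electronic energy between the minima at the two ends of the path at M06-2X/def2-TZVP//B3LYP-D3(BJ)/def2-SVP in the gas phase. The remaining one yields a reaction energy of 28.0 kcal/mol in electronic energy between the minima at the two ends of the path at ωB97M-V/def2-TZVP//B3LYP-D3(BJ)/def2-SVP in the gas phase.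

That leaves the distance of each barrier from the geometry's own level. Start with the dispersion term: at B3LYP-D3(BJ)/def2-SVP, in electronic energy, the D3(BJ) dispersion term lowers the barrier, counted from the minimum at the reactant end of the path, by 2.2 kcal/mol. Next, in electronic energy in the gas phase, the change from B3LYP-D3(BJ)/def2-SVP to M06-2X/def2-TZVP//B3LYP-D3(BJ)/def2-SVP raises the barrier, counted from the minimum at the reactant end of the path, by 7.8 kcal/mol. Finally, in electronic energy in the gas phase, the change from B3LYP-D3(BJ)/def2-SVP to ωB97M-V/def2-TZVP//B3LYP-D3(BJ)/def2-SVP raises the barrier, counted from the minimum at the reactant end of the path, by 6.9 kcal/mol.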